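What happens at the atoms of this carbene, and what does the step cost?

Start with the groups at the reacting atoms, as drawn in `Clc1cccc([CH2:5][C:2]Cl)c1>>Clc1cccc(/[CH:5]=[CH:2]/Cl)c1`. C2 carries a chlorine atom, is joined to C5 and has no hydrogen on it. C5 carries a benzene ring and two hydrogens, one of them named H5. As drawn, from left to right, this step is a 1,2-shift of hydrogen in a singlet carbene.

Now the reactant `Cl[C:2][CH2:5]c1cccc(Cl)c1` in detail. C2 is the carbene carbon: it is drawn with two bonds, one to its chlorine and one to C5, and the molecule has no formal charge. C5 is a saturated carbon with four single bonds, to C2, to a ring carbon, to H5 and to the other hydrogen. The ring has six carbons and holds a second chlorine atom, and one ring carbon separates the carbon bearing that chlorine from the carbon bearing C5. The ring and both chlorine atoms keep all their bonds as drawn.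

Reactant and product hold the same atoms, and three bonds change, all among C2, C5 and H5. H5-C5 breaks. H5-C2 forms, and H5 is the one atom that changes its partner. C5-C2 rises to a double bond.

The product `Cl/[CH:2]=[CH:5]/c1cccc(Cl)c1` has that new carbon-carbon double bond, drawn with the chlorine and the ring across from each other. C2 now bears its chlorine and the former H5, and C5 bears the ring and one hydrogen.

Both barriers count from the reactant at its lowest located minimum, at B3LYP-D3(BJ)/def2-SVP in the gas phase, with geometries and harmonic frequencies of that level; in this class one molecule passes through the saddle point. Added here is the change in zero-point energy, the energy that a molecule's vibrations keep even at absolute zero. This reaction's barrier: 8.9 kcal/mol in electronic energy, 7.0 kcal/mol with zero-point energy; the correction is -1.9 kcal/mol. Over 117 counted reactions of the class: a median of -2.0 kcal/mol, -2.6 kcal/mol to -1.6 kcal/mol for four in five. Taking 2.0 kcal/mol off the electronic barrier of each of these reactions gave the one with zero-point energy to within 0.6 kcal/mol in at least four cases in five: the margin to keep. Here: 8.9 kcal/mol less 2.0 kcal/mol leaves 6.9 kcal/mol, against 7.0 kcal/mol computed: 0.1 kcal/mol apart, inside the margin.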